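`c1ccc([C:9]#[N+:7][CH2-:8])cc1.c1cc([C:2]#[CH:1])ccn1`

Which bonds have to be made, and which have to give up bond order, among C9, N7, C8, C1 and C2 in `c1ccc([C:9]#[N+:7][CH2-:8])cc1.c1cc([C:2]#[CH:1])ccn1>>c1ccc([C:9]2=[N:7][CH2:8][C:2](c3ccncc3)=[CH:1]2)cc1`? The step drawn here, read from left to right, is a 1,3-dipolar cycloaddition of a nitrile ylide to an alkyne.

The ylide `[CH2-:8][N+:7]#[C:9]c1ccccc1` is a chain of three heavy atoms: C9, N7 and C8. C9 carries a phenyl ring and is joined to N7 by a triple bond. N7 carries the formal positive charge. C8 is a methylene end with two hydrogens; it carries the formal negative charge and is drawn with a single bond to N7.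

The alkyne `[CH:1]#[C:2]c1ccncc1` is a terminal one. C1 carries the one hydrogen on the triple bond. C2 carries a pyridine ring, attached through the ring carbon opposite the ring nitrogen. That ring nitrogen has no bond that changes here.

Two bonds form, each joining one end of the ylide to one end of the alkyne. C9-C1 forms between the phenyl-bearing carbon and the alkyne carbon with the hydrogen. C8-C2 forms between the methylene end and the alkyne carbon with the pyridine ring. No bond breaks. C1-C2 drops to a double bond. The carbon-nitrogen triple bond of the ylide is drawn as a double bond in the product, and both formal charges are gone.

The product `[CH:1]1=[C:2](c2ccncc2)[CH2:8][N:7]=[C:9]1c1ccccc1` has a new five-membered ring with one nitrogen among its five atoms. Around that ring, C9 bears the phenyl ring, C1 one hydrogen, C2 the pyridine ring and C8 two hydrogens.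

Both barriers count from the separated molecules, at B3LYP-D3(BJ)/def2-SVP in the gas phase, with geometries and harmonic frequencies of that level; in this class two molecules meet at the saddle point. Added here is the change in zero-point energy, the energy that a molecule's vibrations keep even at absolute zero. 2.4 kcal/mol in electronic energy, 2.9 kcal/mol with zero-point energy: a correction of +0.5 kcal/mol. 31 reactions of the class are counted: their median correction is +0.7 kcal/mol, and four of five run from +0.4 kcal/mol to +1.1 kcal/mol. Adding 0.7 kcal/mol to the electronic barrier of each of these reactions gave the one with zero-point energy to within 0.4 kcal/mol in at least four cases in five: the margin to keep. For this reaction the sum is 3.1 kcal/mol, the computed barrier 2.9 kcal/mol: a gap of 0.2 kcal/mol, inside the margin.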